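Take the reaction as drawn, `COC(=O)O[C:4](/[CH:2]=[CH:5]\[CH:8]=[CH2:3])=[CH2:6]>>COC(=O)O[C:4]1=[CH:2][CH:5]=[CH:8][CH2:3][CH2:6]1`, and start with what hangs on the carbons that take part. The one substituent on the whole carbon chain sits on C4. It is an oxygen that links C4 to a carbonyl carbon, and that carbonyl carbon also carries a methoxy group, so C4 bears a methyl carbonate group. C4 has two further neighbours: C6, joined by a double bond, and C2, joined by a single bond. C6 is a bare methylene end, and it stands right next to the carbon with the carbonate group. At the far end of the chain, C3 is also a bare methylene end, joined by a double bond to C8. C2, C5 and C8 each carry one hydrogen and no group at all. So the two chain ends differ in their neighbours: C6 sits beside the carbonate-bearing carbon, and C3 sits beside a plain carbon with one hydrogen. Reading along the chain from C6 to C3, six carbons alternate double, single, double, single, double. The middle double bond, C2-C5, is drawn with C4 and C8 on the same side of it.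

As drawn, from left to right, this step is a 6 pi electrocyclic ring closure.

The product, `COC(=O)O[C:4]1=[CH:2][CH:5]=[CH:8][CH2:3][CH2:6]1`, is a six-membered ring with two carbon-carbon double bonds, and it still carries the carbonate group. It is an enol carbonate. Both sides hold the same atoms, and no hydrogen moves. C3-C6 forms, a new carbon-carbon single bond between the two methylene ends. C4-C6 drops to a single bond. C3-C8 drops to a single bond. C5-C2 drops to a single bond. C2-C4 rises to a double bond. C8-C5 rises to a double bond. The carbonate group stays out of all these changes: its oxygen remains on C4, and its carbonyl remains as drawn. In the ring, C3 and C6 are now two neighbouring methylene carbons, and C6 has C4 on its other side. For this step, the question is where the saddle point stands on the path from the open chain to the ring.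

How far a bond has come means the share that it has made of its change in Wiberg bond order between the path's two ends; energies are electronic, at B3LYP-D3(BJ)/def2-SVP, in the gas phase, counted from the minimum at the reactant end of the path. 19.0 kcal/mol is the barrier, -27.0 kcal/mol the reaction energy. The saddle point has C3-C6 at 2.30 Å (bond order 0.41). 40%: so far the forming bond has come at the saddle point; over 174 steps of the class, computed alike, the median is 40%, and the middle eight tenths run from 37% to 41%: this step lies at that median. These steps split at their median reaction energy, -22.7 kcal/mol: the more downhill half has its saddle points at a median of 41%, the other half at 39%: 2 points apart, the more downhill half the further along, but step by step the tie is weak (a correlation of -0.45 between reaction energy and progress; short of -0.50): in this class the two halves do not part clearly; this step is of the more downhill half. Three classes, computed alike and ordered by their median reaction energies, each with that median and, behind it, the median of how far the bonds have come at its saddle points: 196 steps of the kind a retro-Diels-Alder loss of dinitrogen from the bicyclic adduct of an azine and an alkene: -35.2 kcal/mol, 39%; this step's own class, 174 steps: -22.7 kcal/mol, 40%; 284 steps of the kind a four-electron ring opening of a 1-azetine: -6.2 kcal/mol, 46%. On a next step of this step's class allow for 3 points to either side of the class's median: eight of ten or more of its steps lie within that.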